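Let us start with what the drawing tells us. The first partner is `[H]/[N:3]=[CH:10]/[C:1](C)=[C:6]=[NH:7]`: C1 carries a methyl group and sits between two nitrogen-bearing ends. On one side C10 is doubly bonded to N3, an imine nitrogen with one hydrogen. On the other side C1 is doubly bonded to C6, and C6 is doubly bonded again to N7, so C6 is the middle carbon of a cumulated unit. The second partner is plain ethene, `C=[CH2:8]`, and the hydrogen that matters, H8, sits on C8, a carbon of the double bond. The product is `[H]/[N:7]=[C:6](\[C:1](C)=[CH:10]/[NH2:3])[CH:8]=C`.

Reading the two sides against each other, C6-C8 forms, N3-H8 forms and C8-H8 breaks. N3-C10 drops to a single bond, C1-C10 rises to a double bond, and C6-C1 drops to a single bond. The reacting atoms C8, C6, C1, C10, N3 and H8 close a ring of six at the transition state, and the ethene double bond stays where it is.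

What would one expect from that alone? The forecaster reasoned that the hydrogen leaves a carbon of a double bond, that this bond should be costly to break, and that no allylic help would develop. It reasoned that the new carbon-carbon bond and the loss of the cumulated unit would repay only part of that cost, so the barrier should be very high. The forecaster pictured ethene adding to the middle carbon of the cumulated unit, with the hydrogen expected to leave only afterwards. Within that hydrogen shift, the stretching of the old bond to carbon was expected to come before the new bond to nitrogen is completed. The forecaster concluded that the transition state would be late, and that a separate hydrogen-shift phase would give the path two stages.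

Now we walk the path. Two conventions before any number: energies are given in electronic energy at B3LYP-D3(BJ)/def2-SVP in the gas phase, unless something else is named, and a barrier is counted from the complex of the two partners; and charges are IAO charges and bond orders are Wiberg bond orders in the IAO basis.

We look at the reactant end, and ask where C8 stands relative to C6 and where H8 stands relative to N3. The calculation gives that at 4% of the stretch of the path in which the bonds change the electronic energy at B3LYP-D3(BJ)/def2-SVP in the gas phase is 15.5 kcal/mol above the complex of the two partners, with C6-C8 at 2.45 Å (bond order 0.06), N3-H8 at 1.92 Å (0.06), C8-H8 at 1.09 Å (0.88).

Next we ask how high the top is. The calculation gives a barrier of 32.9 kcal/mol in electronic energy above the complex of the two partners at B3LYP-D3(BJ)/def2-SVP in the gas phase. Beside it stands a barrier of 40.7 kcal/mol in electronic energy above the complex of the two partners at ωB97M-V/def2-TZVP//B3LYP-D3(BJ)/def2-SVP in the gas phase. On the height, the blind forecast of 45.0 kcal/mol for the barrier in electronic energy above the complex of the two partners at B3LYP-D3(BJ)/def2-SVP in the gas phase came out 12.1 kcal/mol too high.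

Where does that top lie? Here the transition state lies at 54% of the stretch of the path in which the bonds change. On its character, the blind forecast that the transition state would be late does not hold: judged by how far the bond changes have come, the transition state is early.

Beyond the top, the thing to watch is which atom holds H8. The calculation gives that at 76% of the stretch of the path in which the bonds change the electronic energy at B3LYP-D3(BJ)/def2-SVP in the gas phase is 6.8 kcal/mol above the complex of the two partners, with C6-C8 at 1.76 Å (bond order 0.82), N3-H8 at 1.08 Å (0.77), C8-H8 at 1.68 Å (0.13).

How do the two bonds to H8 relate along the way? On the sequence, the blind forecast that C8-H8 would change before N3-H8 along the path does not hold: along the path C8-H8 and N3-H8 change together.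

That leaves the overall form of the path, and there the forecast that the path would run in two stages does not hold: the path has a single stage.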